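`c1cc([C:5]2(c3ccncc3)[N:4]=[N:6][CH2:2][S:1]2)ccn1`

Two bonds have to break, C2-N6 and N4-C5, in this reaction: `c1cc([C:5]2(c3ccncc3)[N:4]=[N:6][CH2:2][S:1]2)ccn1>>c1cc([C-:5](c2ccncc2)[S+:1]=[CH2:2])ccn1.[N:4]#[N:6]`

As drawn, from left to right, this step is a loss of dinitrogen from a 2,5-dihydro-1,3,4-thiadiazole to a reactive thiocarbonyl ylide, which goes on to a thiirane in the Barton-Kellogg olefination.

Where do these two bonds stand in the reactant? It holds one five-membered ring with sulfur and two nitrogens in it. Going round, the ring runs from C5 to N4, on to N6, then to C2 and S1, and S1 closes back onto C5. N4 and N6 are joined by a double bond, and every other link of this ring is a single bond.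

What sits at the reacting atoms? C5 carries two pyridine rings, each attached through the ring carbon opposite its nitrogen, and it has no hydrogen. C2 is a methylene carbon with two hydrogens. S1 has no substituent beyond its two ring neighbours, and neither N4 nor N6 bears anything beyond its ring bonds.

What is new in the products? N4 and N6 depart as one small molecule, and N6-N4 rises to a triple bond. The other product is open-chain, with the three atoms C2, S1 and C5 in a row. C2-S1 rises to a double bond, S1 now bears a formal positive charge, and C5 bears a formal negative charge.

How far does the barrier of this step depend on the kind of calculation?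

Barriers from the reactant at its lowest located minimum, in electronic energy, in the gas phase, on geometries optimised at B3LYP-D3(BJ)/def2-SVP.

The barrier of this step: 20.3 kcal/mol at B3LYP/def2-SVP; 19.3 kcal/mol at B3LYP-D3(BJ)/def2-SVP; the move, -1.0 kcal/mol.

In its class the 36 steps computed alike have a median move of -0.9 kcal/mol; eight of ten are found in the span from -2.2 kcal/mol to -0.3 kcal/mol: this step lies inside that span.

In size the class's median move, -0.9 kcal/mol, stays under the allowance, so the allowance matters more; for a next step of this class computed alike, add the class's median to its barrier at B3LYP/def2-SVP and allow 1.3 kcal/mol either way for the barrier at B3LYP-D3(BJ)/def2-SVP: of the steps counted, eight of ten or more bear that out.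

With no median added, this step's two barriers, 20.3 kcal/mol and 19.3 kcal/mol, are 1.0 kcal/mol apart; after the median is added the sum, 19.4 kcal/mol, stands 0.1 kcal/mol away, within the allowance.

The 36 steps counted include this step.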